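In `CC(=O)O/[CH:4]=[CH:7]/[CH:9]=[CH2:3].N#C[C:8](C#N)=[CH2:1]>>CC(=O)O[C@@H:4]1[CH:7]=[CH:9][CH2:3][CH2:1][C:8]1(C#N)C#N`, two bonds have to be made, C3-C1 and C4-C8. Nothing is drawn as breaking outright: C1-C8 drops to a single bond, C7-C4 drops to a single bond and C3-C9 drops to a single bond, while C9-C7 rises to a double bond. The step drawn here, read from left to right, is a Diels-Alder reaction.

The new ring holds six atoms: C4, C7, C9, C3, C1 and C8. C8 carries two cyano groups and C4 carries the ester oxygen, and both stay in place in the product.

How high is the barrier of this step? Is that one number, or does the answer depend on the kind of energy and on the point from which the count starts?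

The bare electronic energy is the natural place to begin, and a convention comes with it: energies are given in electronic energy at ωB97M-V/def2-TZVP//B3LYP-D3(BJ)/def2-SVP in the gas phase and a barrier is counted from the separated molecules, unless something else is named. The step faces a barrier of 10.7 kcal/mol in electronic energy above the separated molecules at ωB97M-V/def2-TZVP//B3LYP-D3(BJ)/def2-SVP in the gas phase.

What happens when the vibrations enter? With the zero-point term included, the calculation has a barrier of 12.5 kcal/mol in electronic energy with zero-point energy above the separated molecules at ωB97M-V/def2-TZVP//B3LYP-D3(BJ)/def2-SVP in the gas phase.

The enthalpy of activation is the heat content of the saddle point minus that of the starting molecules, taken at constant pressure with the vibrational and thermal terms included. For this step, the calculation arrives at a barrier of 11.7 kcal/mol in enthalpy above the separated molecules at ωB97M-V/def2-TZVP//B3LYP-D3(BJ)/def2-SVP in the gas phase.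

Free energy is the next kind to ask about. Here the step has a barrier of 25.9 kcal/mol in free energy (harmonic, 1 atm) above the separated molecules at ωB97M-V/def2-TZVP//B3LYP-D3(BJ)/def2-SVP in the gas phase. The treatment of the low modes is a further choice, and it leads to a barrier of 26.4 kcal/mol in free energy (low modes after Grimme, 1 atm) above the separated molecules at ωB97M-V/def2-TZVP//B3LYP-D3(BJ)/def2-SVP in the gas phase.

What does the standard state do? Under the other standard state, the low modes treated in that way lead to a barrier of 24.5 kcal/mol in free energy (low modes after Grimme, 1 M) above the separated molecules at ωB97M-V/def2-TZVP//B3LYP-D3(BJ)/def2-SVP in the gas phase. The harmonic treatment under that state comes to a barrier of 24.0 kcal/mol in free energy (harmonic, 1 M) above the separated molecules at ωB97M-V/def2-TZVP//B3LYP-D3(BJ)/def2-SVP in the gas phase.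

From where is the barrier counted? Up to here, every count started from the two molecules apart. The partners also meet in a complex at the reactant end of the path, and that minimum is a second possible zero. How far apart do the two zeros lie? Counted from the complex of the two partners the barrier in electronic energy at B3LYP-D3(BJ)/def2-SVP in the gas phase is 6.2 kcal/mol higher than counted from the separated molecules. One caution: in a basis of this size each partner borrows the other's basis functions once the two are close, which lowers the complex and the transition state by a few kcal/mol against the separated molecules (basis-set superposition).

The electronic energy gives a barrier of 14.6 kcal/mol in electronic energy above the complex of the two partners at ωB97M-V/def2-TZVP//B3LYP-D3(BJ)/def2-SVP in the gas phase. The free energy gives a barrier of 17.3 kcal/mol in free energy (low modes after Grimme, 1 M) above the complex of the two partners at ωB97M-V/def2-TZVP//B3LYP-D3(BJ)/def2-SVP in the gas phase.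

Where does the step lead? It ends in the ring `CC(=O)O[C@@H]1C=CCCC1(C#N)C#N`.

The step has a reaction energy that comes to -41.6 kcal/mol in electronic energy between the minima at the two ends of the path at ωB97M-V/def2-TZVP//B3LYP-D3(BJ)/def2-SVP in the gas phase.

The ring closure shows a reaction energy that comes to -35.4 kcal/mol in electronic energy between the minima at the two ends of the path at B3LYP-D3(BJ)/def2-SVP in the gas phase.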